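Notes for later. Start at the reactant end of the path, with every bond as drawn on the left-hand side: the diazo compound `CC(=O)[CH:8]=[N+:1]=[N-:6]` and the alkene `COC(=O)C[C:5](C)=[CH2:7]`. The step as a whole is `CC(=O)[CH:8]=[N+:1]=[N-:6].COC(=O)C[C:5](C)=[CH2:7]>>COC(=O)C[C@@:5]1(C)[C@@H:8](C(C)=O)[N:1]=[N:6][CH2:7]1`. The step drawn here, read from left to right, is a 1,3-dipolar cycloaddition of a diazo compound to an alkene.

On the diazo side, C8 carries one hydrogen and an acetyl group, and the chain of C8, N1 and N6 is held by two drawn double bonds, with the formal plus on N1 and the formal minus on N6. On the alkene side, C5 carries a methyl group and a methylene group leading to the methyl ester, and C5 is double-bonded to C7, a methylene end.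

Now compare left and right. C8-C5 is a new bond and N6-C7 is a new bond, so two bonds form, and they close a ring of five atoms: C5, C8, N1, N6, C7. C8-N1 drops to a single bond. C5-C7 drops to a single bond. N1 and N6 stay joined, and in the ring they carry no formal charge. C5 and C8 are both stereocentres on the right-hand side. The acetyl group stays on C8 and the ester chain stays on C5.

The setting, unless another is named: electronic energy, B3LYP-D3(BJ)/def2-SVP, the gas phase, with a barrier measured from the complex of the two partners. By bond order is meant the Wiberg bond order in the IAO basis, by charge the IAO charge.

Take C8-C5 and N6-C7 on the climb: once 27% of the stretch of the path in which the bonds change lies behind, the electronic energy at B3LYP-D3(BJ)/def2-SVP in the gas phase has come to 20.7 kcal/mol above the complex of the two partners; C8-C5 measures 2.44 Å (bond order 0.17), N6-C7 measures 2.28 Å (0.20).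

Where on the path does the transition state lie? The transition state is reached at 42% of the stretch of the path in which the bonds change. In the calculation, the climb to it comes out as a barrier of 23.3 kcal/mol at B3LYP-D3(BJ)/def2-SVP in the gas phase, in electronic energy, above the complex of the two partners. Beside it stands a barrier of 25.9 kcal/mol at ωB97M-V/def2-TZVP//B3LYP-D3(BJ)/def2-SVP in the gas phase, in electronic energy, above the complex of the two partners. The optimised structure there is s-trans: the non-reacting carbonyl group on C8 has its oxygen on the side of its bond to C8 away from the double bond C8-N1.

Which of the two new bonds has come further at that saddle point? At the transition state, N6-C7 and C8-C5 are about equally far along.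

And over the whole stretch, do C8-C5 and N6-C7 change together, or one after the other? Along the path N6-C7 and C8-C5 change together. C8-C5 reaches half of its change at 52% of the stretch of the path in which the bonds change, and N6-C7 reaches half of its change at 51% of that stretch.

On the descent, look again at C8-C5 and N6-C7: once 97% of the stretch of the path in which the bonds change lies behind, the electronic energy at B3LYP-D3(BJ)/def2-SVP in the gas phase has come to 9.2 kcal/mol below the complex of the two partners; C8-C5 measures 1.71 Å (bond order 0.89), N6-C7 measures 1.59 Å (0.94). At 97% of that stretch the path is not yet at its end: the energy there lies 8.7 kcal/mol above the minimum at the product end of the path. Over the step, the calculation finds a -17.9 kcal/mol reaction energy at B3LYP-D3(BJ)/def2-SVP in the gas phase, in electronic energy, between the minima at the two ends of the path. On the same geometries the more reliable ωB97M-V/def2-TZVP gives this step a reaction energy of -26.0 kcal/mol.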